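The forecaster thought first of a methyl group that has to hop from nitrogen to oxygen inside one molecule. The structures show what that means. In the reactant `C1C[N:6]([CH3:7])[C:4]1=[O:1]` the methyl carbon C7 is bonded to the ring nitrogen N6, which is bonded to the carbonyl carbon C4, which carries O1. In the product `C1C[N:6]=[C:4]1[O:1][CH3:7]` the same methyl carbon is bonded to O1. The bond C7-N6 breaks and the bond C7-O1 forms. N6-C4 rises to a double bond, and C4-O1 drops to a single bond. The reacting atoms C7, N6, C4 and O1 close a ring of four atoms at the transition state.

The forecaster reasoned that the migrating carbon would have to pass between N6 and O1 with a partial bond to each. It reasoned that the narrow angle at C4 would force both partial bonds to be long and bent. A shift of this sort was expected to cost much in energy. The forecaster argued that the step should run against the energy, which should push the transition state toward the product. The forecaster judged that the four-membered ring would keep both bonds to C7 about equally developed, so that the transition state should be central. The breaking bond to nitrogen was expected to be slightly the longer of the two, since the forecaster thought of oxygen as the smaller atom.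

What has to be known to begin with? Where the methyl carbon stands at the saddle point. As a point of reference, the optimised reactant has a C7-N6 distance of 1.44 Å at the reactant end of the path. The saddle point itself shows a C7-N6 distance of 2.28 Å at the transition state. On this stretched bond: the forecast of 2.02 Å for C7-N6 was 0.26 Å too short. The other contact needs the same two checks. The bond that C7 is heading for ends as a C7-O1 distance of 1.43 Å at the product end of the path. On the way there the calculation finds a C7-O1 distance of 2.18 Å at the transition state. The forecast of 1.96 Å for C7-O1 was 0.22 Å too short.

Distances alone do not say how much bonding is left, and a second measure is needed. A word on terms: by bond order is meant the Wiberg bond order in the IAO basis, by charge the IAO charge, at B3LYP-D3(BJ)/def2-SVP. Around the methyl carbon the saddle point has C7-N6 with a bond order of 0.42 at the transition state and C7-O1 with a bond order of 0.38. How far along is each bond on its own scale? For the breaking bond, C7-N6 has made 59% of its change in bond order. For the forming bond, C7-O1 has made 41% of its change in bond order. Across both, the two forming and breaking bonds have made 50% of their change in bond order on average. As to where the saddle point lies on the path, the blind forecast that the transition state would be central holds: the transition state is central.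

Is this structure truly a saddle point of the methyl shift? It carries a single imaginary frequency of 548i cm-1, and in that mode C7-O1 makes up 63% of the stretching of the two forming and breaking bonds in the imaginary mode.

What remains is the height of the climb, and before any energy the convention must be fixed: unless something else is named, an energy here is an electronic energy at M06-2X/def2-TZVP on geometries from B3LYP-D3(BJ)/def2-SVP in the gas phase, and a barrier is counted from the minimum at the reactant end of the path. How does the end of the path compare with its start? The computed answer is a reaction energy in electronic energy between the minima at the two ends of the path at M06-2X/def2-TZVP//B3LYP-D3(BJ)/def2-SVP in the gas phase that comes to 22.5 kcal/mol. Does the barrier depend on the functional used for the energy? One alternative yields a barrier in electronic energy above the minimum at the reactant end of the path at B3LYP-D3(BJ)/def2-SVP in the gas phase that comes to 85.4 kcal/mol. Another yields a barrier in electronic energy above the minimum at the reactant end of the path at ωB97M-V/def2-TZVP//B3LYP-D3(BJ)/def2-SVP in the gas phase that comes to 85.8 kcal/mol. The reference method delivers a barrier in electronic energy above the minimum at the reactant end of the path at M06-2X/def2-TZVP//B3LYP-D3(BJ)/def2-SVP in the gas phase that comes to 89.0 kcal/mol. Set against that value, the blind forecast of 66.0 kcal/mol for the barrier in electronic energy above the minimum at the reactant end of the path at M06-2X/def2-TZVP//B3LYP-D3(BJ)/def2-SVP in the gas phase was 23.0 kcal/mol too low.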